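Which groups sit on the reacting atoms? In the reaction as drawn, `CC(=O)O[CH2:7][CH2:9][Se@:2](C)=[O:5]>>CC(=O)O[CH:7]=[CH2:9].C[Se:2][OH:5]`, a two-carbon chain carries an acetoxy group at one end and selenium at the other. C7 holds the ester oxygen, C9, the hydrogen H7 and one further hydrogen. C9 is a methylene group whose other heavy neighbour is Se2. Se2 carries a methyl group and a double bond to O5.

Which bonds have to change? Setting the two sides next to each other answers this atom by atom. H7-O5 forms. H7-C7 breaks, and C9-Se2 breaks. C7-C9 rises to a double bond, and Se2-O5 drops to a single bond. So one bond forms, two break, and two more change their order.

What comes out of the step? One reactant gives two products. The one is `[CH2:9]=[CH:7]OC(C)=O`, with the acetoxy group now standing on a carbon-carbon double bond. The other is `C[Se:2][OH:5]`, in which Se2 keeps its methyl group and holds O5 by a single bond, with the former H7 on O5. None of the bonds inside the ester group is among those that change.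

Where does the hydrogen go? The reaction as drawn has a single reactant, and the oxygen that takes up H7 belongs to that same molecule. Follow the chain of atoms: O5, Se2, C9, C7, and then H7 on C7. At the saddle point these reacting atoms form a ring of five atoms, with H7 as the link between C7 and O5.

How high is the barrier of this step?

No structure was relaxed in a solvent: each number there rests on single points at the gas-phase geometries and is set against the gas phase; energies are electronic, at B3LYP-D3(BJ)/def2-SVP, the barrier counted from the minimum at the reactant end of the path; 0.5 kcal/mol or less counts as about the same.

The calculation gives the step a barrier of 19.9 kcal/mol in the gas phase.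

The conductor-like model raises the barrier by 3.8 kcal/mol in acetonitrile and raises it by 2.1 kcal/mol in toluene.

SMD raises the barrier by 3.8 kcal/mol in acetonitrile and raises it by 2.0 kcal/mol in toluene.

Which of the two continuum models is used, the conductor-like one or SMD, moves the barrier by no more than 0.5 kcal/mol for either solvent.

By charge is meant the IAO charge.

The named atoms as drawn are C7, C9, Se2, O5 and H7, and the bonds that change at them are H7-O5, H7-C7, C9-Se2, C7-C9 and Se2-O5.

The named atoms bear 0.50 e less charge, whatever its sign, at the transition state than at the reactant end of the path.

Take 100 steps computed alike whose named atoms bear over 0.10 e less charge, signs aside, at the transition state: acetonitrile in the conductor-like model lowers the barrier in 31 of them, leaves it about the same in 36 and raises it in 33; this step is among the 33 with the higher barrier; in SMD acetonitrile raises this step's barrier. On the same geometries the more reliable ωB97M-V/def2-TZVP gives this step a gas-phase barrier of 30.2 kcal/mol.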